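The forecaster saw only the drawn structures, the list of bonds that change, and the method that was to be used. It saw no energy, no distance and no bond order. The starting material is the amide `CCCC(N)=O`, written with labels as `N[C:4](=[O:3])[CH2:2][CH2:1][CH3:8]`. The products are `C=C(N)O` and `C=C`.

Reading the drawings is simple enough. The carbonyl oxygen O3 sits on C4, and the chain runs from C4 through C2 and C1 to the terminal carbon C8, which carries H8. In the products H8 is on oxygen, so O3-H8 forms and C8-H8 breaks. In the middle of the chain C2-C1 breaks. C1-C8 rises to a double bond in the two-carbon fragment. C2-C4 rises to a double bond, and C4-O3 drops to a single bond. The six atoms O3, C4, C2, C1, C8 and H8 make up the ring through which all this passes.

From this the forecaster reasoned that nothing in the molecule helps the process along. It thought of the hydrogen on the terminal carbon as an unactivated one, and it thought of the carbon-carbon bond to be cleaved as an ordinary single bond. In the forecaster's view the amide oxygen should be a reluctant taker of hydrogen, because the nitrogen lone pair was thought to be shared into the carbonyl group already, but this reasoning was mistaken: that sharing makes the oxygen more basic, not less. The forecaster judged that the product bearing the new hydroxyl group would be an unfavourable form of the amide. It reasoned that the step would therefore cost a great deal of energy overall, and it expected a transition state shifted toward the products for that reason. The hydrogen was expected to be past the midpoint on its way to oxygen, with the bond to oxygen the shorter of its two contacts. For the barrier the forecaster expected a very demanding thermal cleavage.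

Now the geometry at the top of the path. At the start the calculation gives C8-H8 measuring 1.10 Å at the reactant end of the path. At the saddle point it gives C8-H8 measuring 1.52 Å at the transition state. On this length: the forecast of 1.40 Å for C8-H8 came out 0.12 Å too short, which counts as a hit. The other contact of the moving hydrogen comes next, and here the calculation gives O3-H8 measuring 1.12 Å, against O3-H8 measuring 0.97 Å at the product end of the path. On this length: the blind forecast of 1.22 Å for O3-H8 at the transition state came out 0.10 Å too long, which counts as a hit. For the bond in the carbon chain the calculation gives C2-C1 measuring 1.54 Å at the reactant end of the path and C2-C1 measuring 2.22 Å at the transition state.

Distances are one way to see how far things have come, and bond orders are another. A word on conventions: bond orders are Wiberg bond orders in the IAO basis and charges are IAO charges, at B3LYP-D3(BJ)/def2-SVP. For the hydrogen transfer, C8-H8 has covered 69% of the way to its product bond order at the transition state, and O3-H8 has covered 66% of the way to its product bond order. For the carbon chain, C2-C1 has covered 61% of the way to its product bond order. Over the whole set, the three forming and breaking bonds have made 65% of their change in bond order on average. On the position of the saddle point: the blind forecast that the transition state would be late holds: this is a late transition state. As for the course of the path, the path has a single stage.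

What remains is the height of the climb. The convention for the energies: barriers are counted from the minimum at the reactant end of the path; unless something else is named they are given in electronic energy, in the gas phase, at M06-2X/def2-TZVP//B3LYP-D3(BJ)/def2-SVP. The overall change from the amide to the two fragments comes out of the calculation as a reaction energy of 45.4 kcal/mol in electronic energy between the minima at the two ends of the path at M06-2X/def2-TZVP//B3LYP-D3(BJ)/def2-SVP in the gas phase. For the climb itself the calculation gives a barrier of 66.8 kcal/mol in electronic energy above the minimum at the reactant end of the path at M06-2X/def2-TZVP//B3LYP-D3(BJ)/def2-SVP in the gas phase. On this barrier: the blind forecast of 68.0 kcal/mol for the barrier in electronic energy above the minimum at the reactant end of the path at M06-2X/def2-TZVP//B3LYP-D3(BJ)/def2-SVP in the gas phase came out 1.2 kcal/mol too high, which counts as a hit.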